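Begin at the reactant end of the path, where every bond of both partners is as drawn on the left of this scheme: `[CH3:7][OH:3].C1CC[C:4](=[O:6])C1>>[CH2:7]=[O:3].C1CC[CH:4]([OH:6])C1`. The step drawn here, read from left to right, is an uncatalysed transfer of two hydrogens from an alcohol to a carbonyl group. The alcohol is methanol, `[CH3:7][OH:3]`. Its carbon, C7, carries three hydrogens, of which H7 is the one that moves, and its oxygen, O3, carries H3. No carbon group stands on C7, and the hydroxyl group is the one group on it besides the hydrogens. The carbonyl partner is cyclopentanone, `[O:6]=[C:4]1CCCC1`. That molecule is a ring of five carbons, four of them methylene groups. Its carbonyl carbon, C4, is doubly bonded to O6 and has a ring methylene group on each side; neither C4 nor O6 bears a hydrogen.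

Each partner thus brings one carbon and one oxygen to the step: C7 and O3, joined by a single bond, on the alcohol, and C4 and O6, joined by a double bond, on the ketone. Two bonds form and two break, all of them bonds to hydrogen. H7 passes from carbon to carbon: H7-C7 breaks and H7-C4 forms. H3 passes from oxygen to oxygen: O3-H3 breaks and H3-O6 forms. Two further bonds change in order. C7-O3 rises to a double bond, and C4-O6 drops to a single bond.

The right side of the scheme carries the outcome. C7, with its two unnamed hydrogens and O3, is now the carbon of formaldehyde, `[CH2:7]=[O:3]`. C4 now bears the former H7, the hydroxyl group of O6 and the former H3, and the same two ring methylene groups, and it is the ring carbon of cyclopentanol, `[OH:6][CH:4]1CCCC1`. The ring keeps all its carbon-carbon bonds, and the heavy atoms of the two partners stay in their own molecules. What crosses between the partners is the pair H7 and H3. The number of atoms bonded to each reacting carbon changes in opposite senses: C7 goes from four neighbours to three, and C4 from three neighbours to four.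

A bond's progress is the share made of its change in Wiberg bond order from end to end of the path; the energies, electronic, in the gas phase, at B3LYP-D3(BJ)/def2-SVP, count from the complex of the two partners. The step has a barrier of 37.4 kcal/mol and a reaction energy of +15.5 kcal/mol. The saddle point has H7-C4 at 1.35 Å (bond order 0.45), H3-O6 at 1.14 Å (bond order 0.50), H7-C7 at 1.33 Å (bond order 0.48) and O3-H3 at 1.25 Å (bond order 0.38). On the mean the four forming and breaking bonds have come 53% of their way at the saddle point; the 40 steps of its class computed alike show a median of 51%, eight of ten between 47% and 54%: this step lies at the upper edge of that span, within a point of its end. Cut in two at their median reaction energy, +5.8 kcal/mol, these steps part so: the less uphill half has its saddle points at a median of 50%, the other half at 53%: in this class the bonds have come less far at the saddle points of the less uphill steps; this step is of the more uphill half. Three classes, computed alike and ordered by their median reaction energies, each with that median and, behind it, the median of how far the bonds have come at its saddle points: an epoxidation of an alkene by a peracid (the Prilezhaev reaction), 176 steps: -53.6 kcal/mol, 27%; a rearrangement of an isocyanide to a nitrile, 195 steps: -19.3 kcal/mol, 61%; this step's class, 40 steps: +5.8 kcal/mol, 51%. A next step of this step's class has 4 points to allow for around the class's median: eight of ten or more of its steps keep within that; less far the less uphill that next step is.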